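Let us start where the path starts, at the reactant end, with every bond still as drawn. The molecule is `[H]/N=[CH:1]\[N+:6](=[CH2:4])[CH2-:5]`. Look at N6, the nitrogen that bears the positive formal charge. You find three carbon neighbours on it: C1, the carbon of the imine group; C4, a methylene carbon drawn with a double bond to N6; and C5, a methylene carbon that bears the negative formal charge. The product is `[H]/N=[CH:1]\[CH2:5][N:6]=[CH2:4]`. What has moved? The imine carbon C1 has left N6 and now sits on C5. In bond terms, C5-C1 forms and C1-N6 breaks. The formal charges on N6 and C5 are gone in the drawn product. C5 stays attached to N6 throughout, so C1, C5 and N6 make a ring of three atoms at the transition state, and C4 stands outside that ring.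

That leaves you with questions that the drawing cannot settle. How high is the climb? Where on the path does the transition state lie? How far has each of the two bonds changed at a given place?

Two conventions are needed, and then we walk. On the bonds, bond orders are Wiberg bond orders in the IAO basis and charges are IAO charges. On the energies, energies are given in electronic energy at B3LYP-D3(BJ)/def2-SVP in the gas phase, unless something else is named, and a barrier is counted from the minimum at the reactant end of the path.

Now take a place close to the start of the stretch and look at the distance between C5 and C1, and at the bond that holds C1 on N6. In the calculation, 1% into the stretch of the path in which the bonds change, the electronic energy at B3LYP-D3(BJ)/def2-SVP in the gas phase stands at 8.7 kcal/mol above the minimum at the reactant end of the path; C5-C1 is 2.24 Å long (bond order 0.06), C1-N6 is 1.48 Å long (0.90).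

Next, the top. Where is it? On this path the transition state lies at 45% of the stretch of the path in which the bonds change, and judged by how far the bond changes have come, the transition state is central. Keep your eye on the same two contacts in the three-membered ring there: 45% into the stretch of the path in which the bonds change, the electronic energy at B3LYP-D3(BJ)/def2-SVP in the gas phase stands at 30.7 kcal/mol above the minimum at the reactant end of the path; C5-C1 is 1.90 Å long (bond order 0.46), C1-N6 is 1.64 Å long (0.62). And how many stages does the path have? The computed profile answers that the path has a single stage.

You will ask where each bond passes its midpoint. For the new bond, C5-C1 is half changed at 47% of the stretch of the path in which the bonds change. For the old one, C1-N6 is half changed at 54% of that stretch.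

How high is the climb, then? The path's own level yields a barrier of 30.7 kcal/mol in electronic energy above the minimum at the reactant end of the path at B3LYP-D3(BJ)/def2-SVP in the gas phase. With energies recomputed on the same geometries, the second level returns a barrier of 30.5 kcal/mol in electronic energy above the minimum at the reactant end of the path at ωB97M-V/def2-TZVP//B3LYP-D3(BJ)/def2-SVP in the gas phase.

Finally, go to the product end of the stretch. What is there to look at? Check the contact of C1 with C5, then the distance of C1 from N6, and see where the energy stands relative to the starting minimum. Near the end, 96% into the stretch of the path in which the bonds change, the electronic energy at B3LYP-D3(BJ)/def2-SVP in the gas phase stands at 13.2 kcal/mol below the minimum at the reactant end of the path; C5-C1 is 1.56 Å long (bond order 0.93), C1-N6 is 2.06 Å long (0.08).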